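`C[Si](C)(C)[C:1]1=[CH:6][CH:4]=[CH:3][C@@H:9]1[SiH3:5]`

Let us start with the ring on the board. It is a five-membered carbon ring with two double bonds. C9 is the saturated ring carbon, and it carries the silyl group Si5. Next to it, C1 carries the trimethylsilyl group, and C3 is the other ring neighbour of C9. We write the step out in full: `C[Si](C)(C)[C:1]1=[CH:6][CH:4]=[CH:3][C@@H:9]1[SiH3:5]>>C[Si](C)(C)[C:1]1=[CH:9][C@@H:3]([SiH3:5])[CH:4]=[CH:6]1`.

The step drawn here, read from left to right, is a [1,5]-sigmatropic shift of a silyl group around a cyclopentadiene ring.

We can read the changes off the drawing. Si5-C9 breaks and a new bond Si5-C3 forms. C9-C1 rises to a double bond and C4-C6 rises to a double bond. C3-C4 drops to a single bond and C6-C1 drops to a single bond.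

What should we make of this before any numbers? The forecaster expected an easy shift. It argued that a large and polarizable silicon with a long and soft bond to carbon would move readily. The forecaster reasoned that a three-centre arrangement with silicon bridging C9 and C3 would be well stabilized. It expected the ring to hold the two termini close enough to need little distortion.

The forecaster reasoned that the bonding at the two ends would be essentially the same. It expected the two neighbouring silicon groups of the reactant to press on each other. It reasoned that the product would relieve that contact with C9 between C3 and C1. It concluded that the product should lie below the reactant.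

Now for energies: the level is ωB97M-V/def2-TZVP//B3LYP-D3(BJ)/def2-SVP in the gas phase and the energies are given in electronic energy, unless something else is named; a barrier is counted from the reactant at its lowest located minimum. The climb to the saddle point comes to a barrier of 12.6 kcal/mol in electronic energy above the reactant at its lowest located minimum at ωB97M-V/def2-TZVP//B3LYP-D3(BJ)/def2-SVP in the gas phase. The blind forecast of 15.0 kcal/mol for the barrier in electronic energy above the reactant at its lowest located minimum at ωB97M-V/def2-TZVP//B3LYP-D3(BJ)/def2-SVP in the gas phase came out 2.4 kcal/mol too high.

Let us walk through the kinds of energy on that same saddle point. Zero-point energy is the vibrational energy that a molecule keeps even at absolute zero. Including it, we write a barrier of 12.3 kcal/mol in electronic energy with zero-point energy above the reactant at its lowest located minimum at ωB97M-V/def2-TZVP//B3LYP-D3(BJ)/def2-SVP in the gas phase. Enthalpy comes next, with a barrier of 11.9 kcal/mol in enthalpy above the reactant at its lowest located minimum at ωB97M-V/def2-TZVP//B3LYP-D3(BJ)/def2-SVP in the gas phase. Free energy then enters as a barrier of 12.0 kcal/mol in free energy (harmonic, 1 atm) above the reactant at its lowest located minimum at ωB97M-V/def2-TZVP//B3LYP-D3(BJ)/def2-SVP in the gas phase. The low modes get their own treatment in a barrier of 12.4 kcal/mol in free energy (low modes after Grimme, 1 atm) above the reactant at its lowest located minimum at ωB97M-V/def2-TZVP//B3LYP-D3(BJ)/def2-SVP in the gas phase. The other standard state brings a barrier of 12.0 kcal/mol in free energy (harmonic, 1 M) above the reactant at its lowest located minimum at ωB97M-V/def2-TZVP//B3LYP-D3(BJ)/def2-SVP in the gas phase, and a barrier of 12.4 kcal/mol in free energy (low modes after Grimme, 1 M) above the reactant at its lowest located minimum at ωB97M-V/def2-TZVP//B3LYP-D3(BJ)/def2-SVP in the gas phase.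

Now we keep the geometries and change the method: with the saddle point and the minima on both sides kept as optimised at B3LYP-D3(BJ)/def2-SVP, the barrier in electronic energy above the reactant at its lowest located minimum in the gas phase comes to 14.5 kcal/mol at B3LYP-D3(BJ)/def2-SVP, 13.9 kcal/mol at B3LYP/6-31G(d), 12.2 kcal/mol at M06-2X/6-31G(d), 11.8 kcal/mol at PBE0-D3(BJ)/def2-SVP and 12.6 kcal/mol at ωB97M-V/def2-TZVP. We mark each method against the one that built the geometries. Going from B3LYP-D3(BJ)/def2-SVP to B3LYP/6-31G(d)//B3LYP-D3(BJ)/def2-SVP, in electronic energy in the gas phase, moves the barrier, counted from the reactant at its lowest located minimum, by 0.6 kcal/mol, which counts as about the same. Going from B3LYP-D3(BJ)/def2-SVP to M06-2X/6-31G(d)//B3LYP-D3(BJ)/def2-SVP, in electronic energy in the gas phase, lowers the barrier, counted from the reactant at its lowest located minimum, by 2.3 kcal/mol. Going from B3LYP-D3(BJ)/def2-SVP to PBE0-D3(BJ)/def2-SVP//B3LYP-D3(BJ)/def2-SVP, in electronic energy in the gas phase, lowers the barrier, counted from the reactant at its lowest located minimum, by 2.6 kcal/mol.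

That leaves the place where the step leads. The path closes with a 0.8 kcal/mol reaction energy in electronic energy between the minima at the two ends of the path at ωB97M-V/def2-TZVP//B3LYP-D3(BJ)/def2-SVP in the gas phase. We also note a 1.5 kcal/mol reaction energy in electronic energy between the minima at the two ends of the path at B3LYP-D3(BJ)/def2-SVP in the gas phase. The last entry is a 0.8 kcal/mol reaction energy in electronic energy between the separate, relaxed molecules of the two sides at ωB97M-V/def2-TZVP//B3LYP-D3(BJ)/def2-SVP in the gas phase. The blind forecast of -1.5 kcal/mol for the reaction energy in electronic energy between the separate, relaxed molecules of the two sides at ωB97M-V/def2-TZVP//B3LYP-D3(BJ)/def2-SVP in the gas phase came out 2.3 kcal/mol too low.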